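Begin at the reactant end of the path, where both partners still have every bond as drawn, and read the structures with me. Here is the whole step, with labels on the reacting atoms: `COC(=O)[N-:4][N+:8](C)=[CH2:1].C[C:5]([N+](=O)[O-])=[CH2:3]>>COC(=O)[N:4]1[N:8](C)[CH2:1][C@@:5](C)([N+](=O)[O-])[CH2:3]1`.

As drawn, from left to right, this step is a 1,3-dipolar cycloaddition of an azomethine imine to an alkene.

Take the left-hand partner. You see N4 with a negative formal charge, and N4 carries the ester group. N4 is bonded to N8, which has a positive formal charge and a methyl group of its own. N8 is doubly bonded to C1, a methylene end. Now the right-hand partner. C5 bears a methyl group and a nitro group, and C5 is doubly bonded to C3, the other methylene end.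

Next, read the right-hand side of the arrow. C1-C5 forms and N4-C3 forms, two new bonds. In the same step C1-N8 drops to a single bond and C5-C3 drops to a single bond. The formal charges on N4 and N8 are gone. The product holds a five-membered ring. Walk round it with me: N4, N8, C1, C5, C3, and back to N4. The transition state of this step has the endo shape, with the nitro group as the reference group.

You need two conventions for the path. Unless something else is named, an energy here is an electronic energy at B3LYP-D3(BJ)/def2-SVP in the gas phase and a barrier is counted from the complex of the two partners. By bond order is meant the Wiberg bond order in the IAO basis, by charge the IAO charge.

Where does the transition state lie? The transition state lies at 37% of the stretch of the path in which the bonds change.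

Where do C1-C5 and N4-C3 stand at that point? 37% into the stretch of the path in which the bonds change, the electronic energy at B3LYP-D3(BJ)/def2-SVP in the gas phase stands at 3.6 kcal/mol above the complex of the two partners; C1-C5 is 2.47 Å long (bond order 0.21), N4-C3 is 2.05 Å long (0.40).

How far have the two forming bonds come by that measure of bond order? The two forming bonds have made 28% of their change in bond order at the transition state, on average: by that measure (under 40% early, over 60% late) it is early; where it lies on the way, in per cent of the stretch, is another measure.

How high is that saddle point? For the climb, the calculation gives a 3.6 kcal/mol barrier at B3LYP-D3(BJ)/def2-SVP in the gas phase, in electronic energy, above the complex of the two partners. Right beside it stands a 6.3 kcal/mol barrier at ωB97M-V/def2-TZVP//B3LYP-D3(BJ)/def2-SVP in the gas phase, in electronic energy, above the complex of the two partners.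

Along the path the bonds change in one stage.

And where do C1-C5 and N4-C3 stand on the far side of the saddle point? 73% into the stretch of the path in which the bonds change, the electronic energy at B3LYP-D3(BJ)/def2-SVP in the gas phase stands at 11.1 kcal/mol below the complex of the two partners; C1-C5 is 2.05 Å long (bond order 0.60), N4-C3 is 1.64 Å long (0.83).

From the point at 73% of that stretch the energy has 27.3 kcal/mol yet to fall to the minimum at the product end of the path. For the whole step, the calculation gives a -38.4 kcal/mol reaction energy at B3LYP-D3(BJ)/def2-SVP in the gas phase, in electronic energy, between the minima at the two ends of the path.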